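`C[CH2:7][CH2:4][CH2:6][C:3]#[CH:9]`

Three bonds carry this step. C9-H7 forms, C7-H7 breaks, and C4-C6 breaks. The starting material is the terminal alkyne `C[CH2:7][CH2:4][CH2:6][C:3]#[CH:9]`, a six-carbon chain with the triple bond C3-C9 at one end. H7 sits on C7, the carbon next to the terminal methyl group, and it has to travel to C9, the outer carbon of the alkyne. When C4-C6 is cut, the chain falls into two three-carbon fragments. In the drawn structures C7-C4 rises to a double bond, which gives propene, `[CH2:4]=[CH:7]C`. On the other side C6-C3 rises to a double bond and C3-C9 drops to a double bond, which gives allene, `[CH2:9]=[C:3]=[CH2:6]`. Count the atoms involved: H7, C7, C4, C6, C3 and C9. At the saddle point these reacting atoms form a ring of six atoms.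

A paper that quotes a barrier for such a fragmentation quotes it at some level of theory. How high is the climb here, and how much does the number move when the energy is taken again at another level? Which way does each change go?

A convention comes before any energy: the level is B3LYP-D3(BJ)/def2-SVP in the gas phase and the energies are given in electronic energy, unless something else is named; a barrier is counted from the minimum at the reactant end of the path. All structures along the path were optimised there, and the other levels are single points on them.

The shifts are told ahead of the barriers. The nearest relative of the starting level is the same method with the dispersion term left out, and the calculation gives this: at B3LYP-D3(BJ)/def2-SVP, in electronic energy, the D3(BJ) dispersion term lowers the barrier, counted from the minimum at the reactant end of the path, by 1.2 kcal/mol. Then comes the change of method and basis set in one go: set against B3LYP-D3(BJ)/def2-SVP, M06-2X/def2-TZVP//B3LYP-D3(BJ)/def2-SVP raises the barrier, counted from the minimum at the reactant end of the path, by 6.8 kcal/mol, both in electronic energy in the gas phase.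

Now the barriers themselves, side by side. The calculation finds that, with the saddle point and the minima on both sides kept as optimised at B3LYP-D3(BJ)/def2-SVP, the barrier in electronic energy above the minimum at the reactant end of the path in the gas phase comes to 53.9 kcal/mol at B3LYP-D3(BJ)/def2-SVP, 55.1 kcal/mol at B3LYP/def2-SVP and 60.6 kcal/mol at M06-2X/def2-TZVP.

What does the fragmentation cost overall, from the alkyne to the pair of products? For the starting level the calculation gives a 19.3 kcal/mol reaction energy in electronic energy between the minima at the two ends of the path at B3LYP-D3(BJ)/def2-SVP in the gas phase. With the dispersion term left out it gives a 17.8 kcal/mol reaction energy in electronic energy between the minima at the two ends of the path at B3LYP/def2-SVP//B3LYP-D3(BJ)/def2-SVP in the gas phase. The third level gives a 21.5 kcal/mol reaction energy in electronic energy between the minima at the two ends of the path at M06-2X/def2-TZVP//B3LYP-D3(BJ)/def2-SVP in the gas phase.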